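Look at the two rings on the board, `C[C@@H:1]1[CH:2]=[C:6](C(F)(F)F)[CH2:8][S:7]1(=O)=O` and `CC(=O)OC[C:6]1=[CH:2][C@H:1](C)[S:7](=O)(=O)[CH2:8]1`. Each is a five-membered ring. S7 carries two oxygens and is bonded to C1 and C8. C1 bears a methyl group, and a double bond joins C2 and C6. What differs? Only the group on C6: trifluoromethyl in the first ring, acetoxymethyl in the second. In both, C1-S7 breaks, C8-S7 breaks, sulfur dioxide leaves, and a diene runs from C1 to C8. The varied group stands on C6, right next to C8.

What would you guess from that alone? The forecaster reasoned that the ring carbons would grow electron-poor as they gave up density to the departing sulfur fragment. It reasoned that the trifluoromethyl group would drain density from exactly that part of the framework. The forecaster judged that the acetoxymethyl group would be close to neutral behind its methylene. The forecaster concluded that the acetoxymethyl member would have the lower barrier and that the trifluoromethyl member would stand above it by a gap it named.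

Barriers are counted from the reactant at its lowest located minimum; unless something else is named they are given in electronic energy, in the gas phase, at ωB97M-V/def2-TZVP//B3LYP-D3(BJ)/def2-SVP. On the ranking of the two members, the blind forecast that the acetoxymethyl member would have the lower barrier holds: the barrier in electronic energy above the reactant at its lowest located minimum at ωB97M-V/def2-TZVP//B3LYP-D3(BJ)/def2-SVP in the gas phase for the acetoxymethyl member, 30.7 kcal/mol, is lower than that for the trifluoromethyl member, 33.3 kcal/mol. The blind forecast of 2.5 kcal/mol for the gap by which the acetoxymethyl member would lie below the other, both barriers taken in electronic energy above the reactant at its lowest located minimum at ωB97M-V/def2-TZVP//B3LYP-D3(BJ)/def2-SVP in the gas phase, came out 0.1 kcal/mol too small, which counts as a hit.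

What does the swap on C6 do to the barrier, then? In the calculation, the barrier in electronic energy above the reactant at its lowest located minimum at ωB97M-V/def2-TZVP//B3LYP-D3(BJ)/def2-SVP in the gas phase of the trifluoromethyl member lies 2.6 kcal/mol above that of the acetoxymethyl member.

Now open up each transition state. The group stands next to C8. The next bond to ask about is C8-S7, and then C1-S7, and you will want the atoms C1, C8 and S7 in view as well. The charges are IAO charges and the bond orders are of Wiberg's kind, in the IAO basis, at B3LYP-D3(BJ)/def2-SVP. How far has each of those bonds come, and what charge sits on each atom? The two members are about the same in the share of its change in bond order that C1-S7 has made, the share of its change in bond order that C8-S7 has made, the charge on C1, the charge on C8 and the charge on S7, all at the transition state. And where on the path does the saddle point stand? The transition state is central in both members.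

Where does the step end, once the diene and sulfur dioxide have separated? The reaction energy in electronic energy between the separate, relaxed molecules of the two sides at ωB97M-V/def2-TZVP//B3LYP-D3(BJ)/def2-SVP in the gas phase for the acetoxymethyl member, 17.7 kcal/mol, is higher than that for the trifluoromethyl member, 16.4 kcal/mol.

Now take a second look at the two barriers: the barrier in electronic energy above the reactant at its lowest located minimum at B3LYP-D3(BJ)/def2-SVP in the gas phase for the trifluoromethyl member, 20.1 kcal/mol, is higher than that for the acetoxymethyl member, 16.2 kcal/mol.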